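Start with what hangs on the atoms that matter in this step: `COC(=O)C[C:5]([N-:8][N+:6]#[C:9]C)=[O:2]>>COC(=O)C[c:5]1[n:8][n:6][c:9](C)[o:2]1`. C9 carries a methyl group and is triple-bonded to N6, which bears a formal positive charge. N6 is joined to N8, which bears a formal negative charge. N8 sits on C5, the carbonyl carbon, whose double bond goes to O2. The other substituent on C5 is a methylene group, and that methylene leads on to the methyl ester. The ester appears unchanged on the right-hand side, hanging from the new ring at C5.

The step drawn here, read from left to right, is a ring closure of an N-acyl nitrile imine to a 1,3,4-oxadiazole.

The chain O2, C5, N8, N6, C9 has five atoms, and joining its two ends gives a five-membered ring. The one new bond in the drawing is C9-O2, and no bond is drawn as breaking. The rest is a reshuffling of bond types along the chain: on the left C5-O2 is a double bond and C9-N6 a triple bond, and on the right both sit inside the ring. That leaves several open questions for anyone planning to use this step. How close are C9 and O2 at the top of the path? How far have the neighbouring bonds moved by then? Does electron density shift from O2 over to C9 on the way up? How high is the climb, and where does the step end?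

Take the distance. The optimised structure has a C9-O2 distance of 2.32 Å at the transition state, and the path ends with a C9-O2 distance of 1.36 Å at the product end of the path. The bond orders are of Wiberg's kind, in the IAO basis and the charges are IAO charges, at B3LYP-D3(BJ)/def2-SVP. By that count, C9-O2 stands at 15% of its change in bond order at the transition state, alongside a C9-O2 bond order of 0.21. For the neighbouring bonds, the same structure has an N8-C5 bond order of 1.25, a C9-N6 bond order of 2.28 and a C5-O2 bond order of 1.62.

On the question of charge, the path opens with C9 with a charge of 0.11 e at the reactant end of the path, next to O2 with a charge of -0.48 e. The top of the climb has C9 with a charge of 0.20 e at the transition state, next to O2 with a charge of -0.47 e.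

This is an early transition state, and the path has a single stage.

Now the height of the climb. Barriers are counted from the reactant at its lowest located minimum; unless something else is named they are given in electronic energy, in the gas phase, at ωB97X-D/def2-TZVP//B3LYP-D3(BJ)/def2-SVP. The climb comes out as a 6.5 kcal/mol barrier in electronic energy above the reactant at its lowest located minimum at ωB97X-D/def2-TZVP//B3LYP-D3(BJ)/def2-SVP in the gas phase. For the end of the step, the ring closure comes with a -37.3 kcal/mol reaction energy in electronic energy between the separate, relaxed molecules of the two sides at ωB97X-D/def2-TZVP//B3LYP-D3(BJ)/def2-SVP in the gas phase.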